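Student: Here is a small open-chain molecule with two carbon-nitrogen double bonds; what does this step do to it, and how high is its barrier?

Tutor: Look at the groups on the reacting atoms in `N/[N:3]=[CH:9]/[N:1]=[CH2:8]>>N[N:3]1[CH2:8][N:1]=[CH:9]1`. N3 carries an amino group, and that amino nitrogen takes no part in the bond changes of this step. C9 carries one hydrogen, C8 is a methylene end with two hydrogens, and N1 carries neither hydrogen nor group: it sits between C9 and C8. No atom bears a formal charge, and the reactant holds no ring. By its class are meant the steps of two public data sets, computed anew, that share its pattern of bonds formed, broken and changed in order between the same elements.

Now walk along the chain. N3 is joined to C9 by a double bond, C9 to N1 by a single bond, and N1 to C8 by a double bond, so four atoms in a row make up the reacting part, with N3 and C8 at its two ends. The step joins those ends: C8-N3 forms. One bond forms here and none breaks; the other three bonds that change are already there, and they change their order. C8-N1 drops to a single bond. C9-N1 rises to a double bond. C9-N3 drops to a single bond. Every hydrogen stays on the atom that bears it in the reactant, and the bond from N3 to the amino nitrogen stays in place, so reactant and product are isomers.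

What is new in the product is a four-membered ring of N3, C8, N1 and C9. N3 now bears the amino group and two ring carbons, C8 is a ring methylene between two nitrogens, N1 bears two ring carbons, and C9 keeps its hydrogen and has its double bond to N1.

The geometries come from B3LYP-D3(BJ)/def2-SVP; the barriers, electronic energies in the gas phase, count from the minimum at the reactant end of the path. This step's barrier reads 35.8 kcal/mol at B3LYP/def2-SVP and 35.8 kcal/mol at B3LYP-D3(BJ)/def2-SVP, a move by 0.0 kcal/mol. Over 33 steps of the class, computed alike, that change has a median of -0.2 kcal/mol; its middle eight tenths run from -0.5 kcal/mol to +0.1 kcal/mol: this step lies inside that span. Between B3LYP/def2-SVP and B3LYP-D3(BJ)/def2-SVP the class's median move is small, -0.2 kcal/mol: on a next step of this class computed alike it is the allowance that counts: 0.3 kcal/mol around the barrier at B3LYP/def2-SVP with the median added, as in eight of ten or more of these steps. This step's own sum, 35.6 kcal/mol, misses its barrier at B3LYP-D3(BJ)/def2-SVP by 0.2 kcal/mol: within the allowance; with nothing added the two barriers lie 0.0 kcal/mol apart; this step is itself among the 33 steps counted.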